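`COC[C@H:4]([CH3:6])[O:8][CH:9]=[O:7]>>COC[CH:4]=[CH2:6].[O:8]=[CH:9][OH:7]`

`Fc1ccccc1[C@@H:4]([CH3:6])[O:8][CH:9]=[O:7]>>Fc1ccccc1[CH:4]=[CH2:6].[O:8]=[CH:9][OH:7]`

Each of the two reactions drawn here, read from left to right, is an ester pyrolysis (syn elimination of an acid from a carboxylic or carbonic ester).

What stays the same in both reactions: the formate ester core. O8 links C4 to the formyl carbon C9, which carries the carbonyl oxygen O7. C4 also bears one hydrogen and the methyl carbon C6, and H6 is one of the hydrogens on C6. The methoxymethyl member and the 2-fluorophenyl member go through the same bond changes: H6-O7 forms, H6-C6 breaks and C4-O8 breaks. C6-C4 rises to a double bond, O8-C9 rises to a double bond, and C9-O7 drops to a single bond. Note for later: H6, C6, C4, O8, C9 and O7 make up the reacting ring of six atoms. The one change is the group on C4, an atom that loses a bond in the reaction. In the methoxymethyl member that group is a methylene carbon attached to C4, carrying an ether oxygen that ends in a methyl. In the 2-fluorophenyl member C4 is attached straight to a benzene ring, with fluorine on the ring carbon next to the point of attachment. Neither group has an atom in the reacting ring. Products: each member gives formic acid. The alkene from the methoxymethyl member is `C=CCOC`, and the alkene from the 2-fluorophenyl member is `C=Cc1ccccc1F`.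

The numbers compared are electronic energies at B3LYP-D3(BJ)/def2-SVP; each structure is the one optimised in the gas phase, and the solvent model is laid on it by a single point; no lower barrier is named where the two lie within 1.0 kcal/mol; the zero of both barriers is the reactant at its lowest located minimum. The methoxymethyl member's barrier stands at 45.3 kcal/mol and the 2-fluorophenyl member's at 43.5 kcal/mol in the gas phase; the 2-fluorophenyl member's is the lower by 1.8 kcal/mol. The barriers in a conductor-like polarizable continuum model of toluene are 44.9 kcal/mol for the methoxymethyl member and 42.0 kcal/mol for the 2-fluorophenyl member; the gap is 2.9 kcal/mol, and the lower barrier is the 2-fluorophenyl member's. Between the gas phase and the conductor-like model of toluene the two barriers move by -0.4 kcal/mol (the methoxymethyl member) and -1.5 kcal/mol (the 2-fluorophenyl member); the gap between the two, counted as the 2-fluorophenyl member's barrier less the methoxymethyl member's, changes from -1.8 kcal/mol to -2.9 kcal/mol, by 1.1 kcal/mol. Across 157 counted pairs of 169 reactions in this class, by size, the median move is 0.4 kcal/mol for a barrier and 0.4 kcal/mol for a gap, and eight gaps of ten move by 0.8 kcal/mol or less; among the 105 pairs with a called gap in the gas phase the order is the same in the conductor-like model of toluene for 100, the other way round for none and too close to call for 5; the count holds this pair too. As for a further pair of this class, the gap in the conductor-like model of toluene is usually found within 0.8 kcal/mol of the gap in the gas phase; a single barrier moves no further here than a gap: 0.4 kcal/mol in the median against 0.4 kcal/mol; these numbers are on the change of medium alone, not on how true the continuum model is. The gap of this pair moves by 1.1 kcal/mol, which lies beyond the 0.8 kcal/mol of eight in ten; the pair's order holds: the 2-fluorophenyl member has the lower barrier in the gas phase and in the conductor-like model of toluene.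

How often such an estimate holds was counted on some computed cases of the class; for further cases it may hold less often.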